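What kind of step is this, `CC(=O)/[CH:9]=[N+:4](/C)[O-:6].CO/[CH:3]=[CH:5]/C>>CO[C@H:3]1[C@H:9](C(C)=O)[N:4](C)[O:6][C@@H:5]1C`?

The step drawn here, read from left to right, is a 1,3-dipolar cycloaddition of a nitrone to an alkene.

Start at the reactant end of the path, before any bond has started to change, with two separate molecules. The first is `CC(=O)/[CH:9]=[N+:4](/C)[O-:6]`. In it C9 carries a hydrogen and an acetyl group, and it is double-bonded to N4. N4 carries a methyl group and a formal positive charge, and it is joined to O6, which carries a formal negative charge. The three atoms C9, N4 and O6 make up the dipole, with N4 as its middle atom. The second molecule is `CO/[CH:3]=[CH:5]/C`. Its double bond joins C3 and C5: C3 carries a methoxy group and a hydrogen, and C5 carries a methyl group and a hydrogen.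

Now compare the product, `CO[C@H:3]1[C@H:9](C(C)=O)[N:4](C)[O:6][C@@H:5]1C`. C9 and O6 are the two ends of the dipole, and C3 and C5 are the two ends of the double bond. Two bonds form, C9-C3 and O6-C5, and these close a five-membered ring of C3, C9, N4, O6 and C5. In the same step C9-N4 drops to a single bond, and C3-C5 drops to a single bond. The formal charges on N4 and O6 are gone in the drawing, and C9, C3 and C5 keep their groups. The path followed here is exo, with the acetyl carbonyl group s-trans to the reacting C9-N4 double bond. Endo and exo go by the alkene's methyl group here, and not by its ether group.

Two conventions come in at this point. The setting, unless another is named: electronic energy, B3LYP-D3(BJ)/def2-SVP, the gas phase, with a barrier measured from the complex of the two partners. Also, by bond order is meant the Wiberg bond order in the IAO basis.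

Now look at the two pairs of atoms, C9 with C3 and O6 with C5. 27% into the stretch of the path in which the bonds change, the electronic energy at B3LYP-D3(BJ)/def2-SVP in the gas phase stands at 14.2 kcal/mol above the complex of the two partners; C9-C3 is 2.43 Å long (bond order 0.15), O6-C5 is 2.28 Å long (0.16).

Where does the transition state lie? The transition state is reached at 49% of the stretch of the path in which the bonds change. The calculation finds a barrier that comes to 18.1 kcal/mol above the complex of the two partners, in electronic energy at B3LYP-D3(BJ)/def2-SVP in the gas phase. Beside it stands a barrier that comes to 20.6 kcal/mol above the complex of the two partners, in electronic energy at ωB97M-V/def2-TZVP//B3LYP-D3(BJ)/def2-SVP in the gas phase.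

How far have the forming bonds come at that saddle point? The two forming bonds have made 39% of their change in bond order at the transition state, on average: by that measure (under 40% early, over 60% late) it is early; where it lies on the way, in per cent of the stretch, is another measure.

Do the two new bonds change together or one after the other? Along the path O6-C5 and C9-C3 change together. C9-C3 has made half of its change by 56% of the stretch of the path in which the bonds change, and O6-C5 has made half of its change by 56% of that stretch.

Go back to C9-C3 and O6-C5 on the other side of the transition state. 77% into the stretch of the path in which the bonds change, the electronic energy at B3LYP-D3(BJ)/def2-SVP in the gas phase stands at 6.4 kcal/mol above the complex of the two partners; C9-C3 is 1.84 Å long (bond order 0.74), O6-C5 is 1.80 Å long (0.70).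

From the point at 77% of that stretch the energy has 25.4 kcal/mol yet to fall to the minimum at the product end of the path. The step has a reaction energy that comes to -19.0 kcal/mol between the minima at the two ends of the path, in electronic energy at B3LYP-D3(BJ)/def2-SVP in the gas phase.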